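What barrier does the step `CCC/[C:7](C)=[S+:4]/[O-:8].FC(F)[C:1]#[CH:2]>>CCC[C@:7]1(C)[S:4][O:8][CH:2]=[C:1]1C(F)F` have, and how far does the figure differ with the surroundings?

Let us start with the ring of reacting atoms: at the transition state five atoms form it, C7, S4, O8, C2 and C1. Three of them come from the sulfur partner, `CCC/[C:7](C)=[S+:4]/[O-:8]`. There C7 carries a methyl group and a propyl group and is double-bonded to S4, and S4 is bonded to O8. As drawn, S4 bears a positive formal charge and O8 a negative one. The other two atoms come from the alkyne, `[CH:2]#[C:1]C(F)F`: a triple bond joins C1 and C2, C1 carries the difluoromethyl group, and C2 is the terminal carbon with its hydrogen.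

Now read the ends. The chain C7, S4, O8 has C7 and O8 as its two termini, and the alkyne offers C1 and C2. The drawn product, `CCC[C@:7]1(C)[S:4][O:8][CH:2]=[C:1]1C(F)F`, says which way round the two partners meet: the hydrogen-bearing C2 is bonded to oxygen, and the difluoromethyl-bearing C1 is bonded to C7. Walk round that product: C7 is bonded to S4, S4 to O8, O8 to C2, C2 to C1, and C1 back to C7. Two bonds form, C7-C1 and O8-C2. C7-S4 drops to a single bond, and C1-C2 drops to a double bond. So the product is a five-membered ring with sulfur and oxygen bonded to each other and one carbon-carbon double bond between C1 and C2. The formal charges of the drawn reactant are gone from it, and C7 is now a stereocentre bearing methyl, propyl, S4 and C1. All of this belongs to one step, and the height of its saddle point is the question.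

Energies are electronic, at B3LYP-D3(BJ)/def2-SVP; the barrier is counted from the complex of the two partners; each number in a solvent rests on single points at the gas-phase geometries and is set against the gas phase; 0.5 kcal/mol or less counts as about the same. For this step the calculation finds a barrier of 19.8 kcal/mol in the gas phase. The conductor-like model raises the barrier by 1.0 kcal/mol in acetonitrile and raises it by 0.6 kcal/mol in toluene. SMD raises the barrier by 0.5 kcal/mol in acetonitrile and raises it by 0.3 kcal/mol in toluene: both count as about the same as in the gas phase. The conductor-like model and SMD lie within 0.5 kcal/mol of each other in the barrier, for each solvent. By charge is meant the IAO charge. The labelled atoms are C7, S4 and O8 of the sulfur partner and C1 and C2 of the alkyne; at them C7-C1 and O8-C2 form, C7-S4 drops to a single bond and C1-C2 drops to a double bond. Signs aside, the labelled atoms bear 0.42 e less charge at the transition state than at the reactant end of the path. Of every 100 steps computed alike whose labelled atoms bear over 0.10 e less charge, signs aside, at the transition state, acetonitrile in the conductor-like model lowers the barrier in 31, leaves it about the same in 36 and raises it in 33: this step is one of the 33 with the higher barrier; in SMD acetonitrile leaves this step's barrier about the same. The def2-SVP basis is too small for the bonds of oxidised sulfur. On the same geometries the more reliable ωB97M-V/def2-TZVP gives this step a gas-phase barrier of 27.3 kcal/mol.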